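`C/[CH:4]=[CH:6]/[CH2:1][O:8]/[CH:9]=[CH:5]/C(N)=O>>C[C@@H:4]([CH:6]=[CH2:1])[C@@H:5](C(N)=O)[CH:9]=[O:8]`

`C/[CH:4]=[CH:6]/[CH2:1][O:8]/[CH:9]=[CH:5]/C1CC1>>C[C@@H:4]([CH:6]=[CH2:1])[C@@H:5](C1CC1)[CH:9]=[O:8]`

The two reactions shown share their class: either one, taken from left to right as drawn, is a Claisen-type [3,3]-sigmatropic rearrangement of an allyl vinyl or allyl aryl ether, sulfide or amine.

One swap only: C5 bears a carbamoyl group in the carbamoyl member and a cyclopropyl group in the cyclopropyl member. On the left-hand side of each reaction stands an open-chain allyl vinyl ether. O8 links two units there: through C1 to the allyl unit, whose C6-C4 double bond carries a methyl group on C4, and through C9 to the vinyl unit, whose C5-C9 double bond carries the swapped group on C5. On the right-hand side of each stands an open-chain aldehyde with a terminal alkene. C9 is the aldehyde carbon, O8 is its oxygen, and C1 is the methylene end of a vinyl group on C4. The right-hand side has a C5-C4 single bond that the left-hand side lacks, and the O8-C1 bond is gone. C9-O8 rises to a double bond, and C1-C6 rises to a double bond. C5-C9 drops to a single bond, and C6-C4 drops to a single bond. C4 and C5 are stereocentres on the right-hand side, each with its configuration drawn. The swapped group sits on C5 on both sides, directly on an atom whose bonds change.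

Either member's reaction energy is a difference between the reactant and the product, each at its lowest located minimum: right-hand side less left-hand side; lower means further towards the negative; at 1.0 kcal/mol or less apart, two reaction energies are too close to call; what is compared throughout is the electronic reaction energy in the gas phase; the same structures, those optimised at B3LYP-D3(BJ)/def2-SVP, are used at both levels.

The reaction energies at M06-2X/def2-TZVP are -9.9 kcal/mol (the carbamoyl member) and -14.0 kcal/mol (the cyclopropyl member): a difference of 4.1 kcal/mol, and the cyclopropyl member lies lower.

At ωB97M-V/def2-TZVP, -12.7 kcal/mol is computed as the reaction energy of the carbamoyl member, -16.7 kcal/mol as that of the cyclopropyl member: the cyclopropyl member is lower in reaction energy by 4.0 kcal/mol.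

On paper, the cyclopropyl member's reaction forwards and the carbamoyl member's backwards add up to an exchange, whose energy is the cyclopropyl member's reaction energy less the carbamoyl member's.

Between M06-2X/def2-TZVP and ωB97M-V/def2-TZVP the shifts in reaction energy are -2.8 kcal/mol for the carbamoyl member, -2.7 kcal/mol for the cyclopropyl member: the difference goes from -4.1 kcal/mol to -4.0 kcal/mol, a change of 0.1 kcal/mol.

The count for this class covers 1,459 pairs built from 1,490 reactions: a pair's difference changes by a median of 0.3 kcal/mol, against 2.6 kcal/mol for a reaction energy alone, both as sizes; in eight pairs out of ten the change is 0.5 kcal/mol or less; of 1,037 pairs with a lower member at M06-2X/def2-TZVP, that member is still the lower at ωB97M-V/def2-TZVP in 982, the other one in none, and the call is too close in 55; this pair is part of that count.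

On a further pair from this class, take the difference as it stands at M06-2X/def2-TZVP and use that value at ωB97M-V/def2-TZVP: eight pairs out of ten stay within 0.5 kcal/mol; the lower member stays the lower in 982 of 1,037 pairs that can be ranked; one reaction energy alone shifts by 2.6 kcal/mol in the median, at least double the 0.3 kcal/mol of a difference; whether either level is right in itself, these counts do not say.

Carried over unchanged, this pair's difference would be off by 0.1 kcal/mol, within the 0.5 kcal/mol allowed; and the cyclopropyl member keeps the lower reaction energy from M06-2X/def2-TZVP to ωB97M-V/def2-TZVP.

How often such an estimate holds was counted on some computed cases of the class; for further cases it may hold less often.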